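`[H]/[N:7]=[CH:5]/[C:3](=[O:4])[NH:9]C`

The bond to make is N9-N7 and the bond to break is N9-C3, on the reaction as drawn: `[H]/[N:7]=[CH:5]/[C:3](=[O:4])[NH:9]C>>C[NH:9][NH:7][CH:5]=[C:3]=[O:4]`. In this step a nitrogen-nitrogen bond forms, a carbon-nitrogen bond breaks, a carbon-carbon single bond becomes a double bond and a carbon-nitrogen double bond becomes a single bond; the steps of its class, steps that start from one molecule, taken from a public data set and computed anew, all share this pattern of bonds between the same elements. In the steps of one class the same bonds change and the same ones share an atom; the members have at most 9 non-hydrogen atoms.

The starting material is a small amide, one molecule with six non-hydrogen atoms. C3 is the carbonyl carbon and O4 its oxygen. The amide nitrogen N9 carries a methyl group and one hydrogen. On the other side of the carbonyl stands C5, an imine carbon with one hydrogen, and the imine nitrogen N7 carries one hydrogen too. Those are all the groups at the reacting atoms. The methylamino group has to leave the carbonyl carbon and land on the imine nitrogen, two bonds away along the chain. C3-C5 rises to a double bond and C5-N7 drops to a single bond. At the saddle point N9, N7, C5 and C3 form a four-membered ring, and O4 lies outside it. The product is a ketene with a hydrazine chain on it: C3 now bears O4 and C5 alone, C5 bears N7 and one hydrogen, and N7 bears N9 and one hydrogen.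

Electronic energies in the gas phase, barriers from the minimum at the reactant end of the path; both levels on geometries from B3LYP-D3(BJ)/def2-SVP. The barrier of this step: 91.7 kcal/mol at B3LYP-D3(BJ)/def2-SVP; 93.7 kcal/mol at ωB97M-V/def2-TZVP; the move, +2.0 kcal/mol. That move has a median of +2.0 kcal/mol in its class (67 steps computed alike) and runs from -0.9 kcal/mol to +4.8 kcal/mol in eight of ten: this step lies inside that span. The class's median move, +2.0 kcal/mol, is smaller than the allowance, so it is the allowance that counts; for a next step of this class computed alike, add the class's median to its barrier at B3LYP-D3(BJ)/def2-SVP and allow 2.9 kcal/mol either way for the barrier at ωB97M-V/def2-TZVP: of the steps counted, eight of ten or more bear that out. Left as it stands, this step's 91.7 kcal/mol at B3LYP-D3(BJ)/def2-SVP lies 2.0 kcal/mol from its barrier at ωB97M-V/def2-TZVP; the class's median added gives a sum of 93.7 kcal/mol, 0.0 kcal/mol away: within the allowance. This step is one of the 67 steps counted.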